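`CC(=O)[N-:1]/[N+:7](C)=[N:8]/C.C[CH:4]=[CH2:3]`

What happens to this cycloaddition when the methyl group on C4 of the alkene is replaced by a methoxy group?

Start with the drawings. The three-nitrogen partner, `CC(=O)[N-:1]/[N+:7](C)=[N:8]/C`, carries an acetyl group on N1 and a methyl group on each of N7 and N8. The alkene has a methylene end, C3, and a substituted carbon, C4. The methyl member uses `[CH2:3]=[CH:4]C`, and the methoxy member uses `[CH2:3]=[CH:4]OC`. In both members, N8-C4 and N1-C3 form. The group that varies sits directly on C4, an atom that gains a bond.

From these structures the forecaster reasoned that the acetyl group would draw charge out of the three-nitrogen partner. It expected an alkene with more electrons to offer to pair better with that partner. The forecaster argued that the oxygen lone pairs of the methoxy group would supply such electrons, and that a methyl group would do so only weakly. The forecaster pictured positive charge gathering on C4 at the transition state, and it thought that an oxygen there would stabilise that charge. It concluded that the methoxy member would have the lower barrier, and it judged how wide the gap would be.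

Unless something else is named, an energy here is an electronic energy at ωB97M-V/def2-TZVP on geometries from B3LYP-D3(BJ)/def2-SVP in the gas phase, and a barrier is counted from the separated molecules. In the calculation, the blind forecast that the methoxy member would have the lower barrier does not hold: the barrier in electronic energy above the separated molecules at ωB97M-V/def2-TZVP//B3LYP-D3(BJ)/def2-SVP in the gas phase for the methoxy member, 15.8 kcal/mol, is higher than that for the methyl member, 13.0 kcal/mol. On the width of the gap, the blind forecast of 3.0 kcal/mol for the gap by which the methoxy member would lie below the other, both barriers taken in electronic energy above the separated molecules at ωB97M-V/def2-TZVP//B3LYP-D3(BJ)/def2-SVP in the gas phase, came out 5.8 kcal/mol too large. Going from one member to the other, the barrier in electronic energy above the separated molecules at ωB97M-V/def2-TZVP//B3LYP-D3(BJ)/def2-SVP in the gas phase of the methoxy member lies 2.8 kcal/mol above that of the methyl member.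

Now we can open up the two transition states. The bond orders are of Wiberg's kind, in the IAO basis and the charges are IAO charges, at B3LYP-D3(BJ)/def2-SVP. The varied group sits on C4, and the bond to ask about next is N8-C4. In the optimised structures, N8-C4 at the transition state of the methyl member, 2.13 Å, is longer than that bond at the transition state of the methoxy member, 2.08 Å. Next, set each member's two forming bonds side by side. For the methyl member, N8-C4 at the transition state of the methyl member, 2.13 Å, and N1-C3, 2.13 Å, are about the same, and N8-C4 and N1-C3 are about equally far along at the transition state of the methyl member. For the methoxy member, N1-C3 at the transition state of the methoxy member, 2.13 Å, is longer than N8-C4, 2.08 Å. Across the pair, the two members are about the same in the N1-C3 distance, the charge on N8 and the charge on N1, all at the transition state. As for the place on the path, the transition state is early in both members.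

Then look at where the step ends. For the ring that closes, the reaction energy in electronic energy between the separate, relaxed molecules of the two sides at ωB97M-V/def2-TZVP//B3LYP-D3(BJ)/def2-SVP in the gas phase for the methyl member, -47.0 kcal/mol, and that for the methoxy member, -47.2 kcal/mol, are about the same. A second pair of barriers stands beside the first, and the barrier in electronic energy above the separated molecules at B3LYP-D3(BJ)/def2-SVP in the gas phase for the methoxy member, 8.1 kcal/mol, is higher than that for the methyl member, 6.0 kcal/mol.

Finally, take the two alkene carbons. On the carbon that carries the group, the charge on C4 at the transition state of the methyl member, -0.11 e, is more negative than that at the transition state of the methoxy member, 0.08 e. On the methylene end, the charge on C3 at the transition state of the methyl member, -0.25 e, is more positive than that at the transition state of the methoxy member, -0.30 e.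

Which charge at the transition state goes with the barrier in this pair?

In this pair the lower barrier in electronic energy above the separated molecules at ωB97M-V/def2-TZVP//B3LYP-D3(BJ)/def2-SVP in the gas phase goes with the less negative charge on C3 at the transition state.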